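`CC[c:1]1o[cH:8][cH:5][cH:4]1.C[N:2]=[O:7]>>CC[C@@:1]12O[C@@H:8]([CH:5]=[CH:4]1)[O:7][N:2]2C`

`CO[c:1]1o[cH:8][cH:5][cH:4]1.C[N:2]=[O:7]>>CO[C@@:1]12O[C@@H:8]([CH:5]=[CH:4]1)[O:7][N:2]2C`

The pair shown is made of two reactions of a single class: from left to right as drawn, a hetero-Diels-Alder reaction of a diene with a heterodienophile each time.

One group is all that separates the two: the ethyl member has an ethyl group on C1 of the furan, and the methoxy member has a methoxy group there, attached through its oxygen. Left-hand side, each member: that substituted furan and nitrosomethane, two separate molecules. The furan's five-membered ring holds C1, C4, C5, C8 and the ring oxygen, and N2 is double-bonded to O7. Right-hand side, each member: one bicyclic molecule. The bond changes are the same in both members. The right-hand side has two new bonds, C1-N2 and C8-O7. No pair of bonded atoms comes apart; the double bonds are what is gone. C1-C4 drops to a single bond, C5-C8 drops to a single bond, and N2-O7 drops to a single bond. C4-C5 rises to a double bond. A ring of six atoms closes through C1, N2, O7, C8, C5 and C4, and the furan oxygen bridges C1 and C8. The changed group is attached directly to C1 on both sides, so it stands on an atom whose bonds change.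

The four reaction energies are computed at B3LYP-D3(BJ)/def2-SVP for the gas phase; for both members the reaction energy is taken between the separate, relaxed molecules of the two sides, right-hand side less left-hand side; structures are not part of the comparison: reactants and products are those of B3LYP-D3(BJ)/def2-SVP, and so are the harmonic frequencies; which member has the lower, that is the more negative, reaction energy is said only for differences above 1.0 kcal/mol; free energy is meant at 298.15 K, with each molecule as an ideal gas at 1 atm; two molecules end as one in both reactions: translation and rotation are given up for vibration, a loss of entropy that the free energy counts and the electronic energy does not. Taken in electronic energy, the reaction energy is -3.8 kcal/mol in the ethyl member's case and -8.4 kcal/mol in the methoxy member's; the difference comes to 4.6 kcal/mol, and the lower value belongs to the methoxy member. In free energy, 13.9 kcal/mol is computed as the reaction energy of the ethyl member, 8.8 kcal/mol as that of the methoxy member: the methoxy member is lower in reaction energy by 5.1 kcal/mol. Run the methoxy member's reaction forwards and the ethyl member's backwards, on paper: the energy of that exchange is the methoxy member's reaction energy less the ethyl member's. The shifts from electronic energy to free energy are +17.7 kcal/mol (the ethyl member) and +17.2 kcal/mol (the methoxy member); with its sign, the difference is -4.6 kcal/mol before and -5.1 kcal/mol after the change, 0.5 kcal/mol apart. From 470 reactions of this class 479 pairs were formed and counted: by size, reaction energies shift by 18.9 kcal/mol in the median and differences change by 0.3 kcal/mol; eight in ten differences change by no more than 0.7 kcal/mol; for the 337 pairs that can be ranked in electronic energy, the ranking in free energy is the same in 317, reversed in none and too close to call in 20; this pair was itself counted. Given a further pair from this class, take the difference in free energy to be its value in electronic energy: within 0.7 kcal/mol of that value eight times out of ten; of the 337 ranked pairs the ranking survives in 317; single reaction energies are shifted at least twice as much, 18.9 kcal/mol against 0.3 kcal/mol in the median; the 0.7 kcal/mol reflects how the differences scatter, not how accurate the harmonic treatment is. The rule, applied to this pair, misses by 0.5 kcal/mol, within the 0.7 kcal/mol allowed; in electronic energy as in free energy, the lower reaction energy belongs to the methoxy member.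

How often such an estimate holds was counted on some computed cases of the class; for further cases it may hold less often.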